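`CO[c:6]1[cH:4][cH:2]o[cH:3]1.FC[CH:9]=[O:5]`

Both reactions start from the same ring, `CO[c:6]1[cH:4][cH:2]o[cH:3]1`, with its methoxy group on C6, and both add the carbon and the oxygen of an aldehyde across it. C2 of the ring bonds to the carbonyl carbon C9, and C3 bonds to the carbonyl oxygen O5. Drawn with its labels, the fluoro member runs `CO[c:6]1[cH:4][cH:2]o[cH:3]1.FC[CH:9]=[O:5]>>CO[C:6]1=[CH:4][C@@H:2]2O[C@H:3]1[O:5][C@@H:9]2CF`. The 3-pyridyl member makes the same two bonds. In each product C4-C6 stands as the double bond of the new skeleton, and C9-O5 drops to a single bond.

What differs? Only the group on the aldehyde. In `[O:5]=[CH:9]CF` a fluorine stands on the methylene carbon joined to C9. In `[O:5]=[CH:9]Cc1cccnc1` a 3-pyridyl ring stands on that methylene carbon. Neither group sits on a reacting atom: the carbon that carries it lies next to C9, an atom that takes on a new bond, and two bonds from O5.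

That leaves three questions. How high is the barrier in each member? What do C2-C9 and C3-O5 look like at each transition state? Where does each step end?

Take the barrier. Unless something else is named, barriers are counted from the separated molecules and given in electronic energy, in the gas phase, at ωB97M-V/def2-TZVP//B3LYP-D3(BJ)/def2-SVP. In the calculation, going from the fluoro member to the 3-pyridyl member raises the barrier in electronic energy above the separated molecules at ωB97M-V/def2-TZVP//B3LYP-D3(BJ)/def2-SVP in the gas phase by 1.8 kcal/mol, from 20.7 kcal/mol to 22.5 kcal/mol.

Now each transition state. The methylene carbon stands next to C9. The bond to ask about next is C2-C9, then C3-O5. The bond orders are of Wiberg's kind, in the IAO basis, at B3LYP-D3(BJ)/def2-SVP.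

Which of the two new bonds has come further in the fluoro member? Here C2-C9 is further along than C3-O5 at the transition state of the fluoro member. And in the 3-pyridyl member? There C2-C9 is further along than C3-O5 at the transition state of the 3-pyridyl member.

How do the distances and the shares of bond-order change stand when the two members are set side by side? The two members are about the same in the C2-C9 distance, the C3-O5 distance, the share of its change in bond order that C2-C9 has made and the share of its change in bond order that C3-O5 has made, all at the transition state. And where does the saddle point lie along each path? The transition state is central in both members.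

Where does each step end? For the two products, the reaction energy in electronic energy between the separate, relaxed molecules of the two sides at ωB97M-V/def2-TZVP//B3LYP-D3(BJ)/def2-SVP in the gas phase for the 3-pyridyl member, -5.4 kcal/mol, is higher than that for the fluoro member, -6.5 kcal/mol.

The pair of barriers has a second reading in the calculation, from the geometries' own level: the barrier in electronic energy above the separated molecules at B3LYP-D3(BJ)/def2-SVP in the gas phase for the 3-pyridyl member, 19.3 kcal/mol, is higher than that for the fluoro member, 18.2 kcal/mol.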